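`[BH3-:8][NH3+:3].N#Cc1ccc([C:1](C2CC2)=[O:6])cc1>>[BH2:8][NH2:3].N#Cc1ccc([C@@H:1](C2CC2)[OH:6])cc1`

`[BH3-:8][NH3+:3].Fc1ccc([C:1](C2CC2)=[O:6])cc1>>[BH2:8][NH2:3].Fc1ccc([C@H:1](C2CC2)[OH:6])cc1`

Read from left to right, both reactions drawn here are of one class: each is a transfer of two hydrogens from an amine borane to a carbonyl group.

The single change between the two structures is one group on the benzene ring: the 4-cyanophenyl member carries a cyano group there, and the 4-fluorophenyl member carries a fluorine atom in the same place. The rest of the drawing is common to both. The reducing partner is ammonia borane, one nitrogen bonded to one boron, with three hydrogens on each, a formal positive charge on nitrogen and a formal negative charge on boron. The other partner is an aryl cyclopropyl ketone. Its carbonyl carbon, C1, is double-bonded to O6 and also holds the cyclopropyl group and the benzene ring. In each reaction two bonds form, H3-O6 and H8-C1, and two break, H3-N3 and B8-H8. The hydrogen H3 passes from nitrogen to oxygen, the hydrogen H8 passes from boron to carbon, and C1-O6 drops to a single bond. The changed group stands on no reacting atom and on no neighbour of one: the ring carbon bonded to C1 is the neighbour, and the group sits further off, at the para position from that carbon. One product is aminoborane, with two hydrogens on N3, two on B8 and no formal charges. The other is a secondary alcohol, with the former H8 on C1 and the former H3 on O6, and the cyclopropyl group and the substituted ring still in place.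

No structure is optimised anew for either level: the geometries are those of B3LYP-D3(BJ)/def2-SVP; either member's barrier starts from the separated molecules; the barriers are given in electronic energy, in the gas phase; gaps of 1.0 kcal/mol or less are left uncalled. For the 4-cyanophenyl member the barrier at M06-2X/def2-TZVP is 5.5 kcal/mol, for the 4-fluorophenyl member it is 7.1 kcal/mol, a gap of 1.6 kcal/mol with the 4-cyanophenyl member as the lower. At ωB97M-V/def2-TZVP the calculation gives 7.3 kcal/mol for the 4-cyanophenyl member and 8.9 kcal/mol for the 4-fluorophenyl member; the gap is 1.6 kcal/mol, and the lower barrier is the 4-cyanophenyl member's. Set against M06-2X/def2-TZVP, ωB97M-V/def2-TZVP moves the 4-cyanophenyl member's barrier by +1.8 kcal/mol and the 4-fluorophenyl member's by +1.8 kcal/mol; the gap, the 4-fluorophenyl member's barrier less the 4-cyanophenyl member's, stays at +1.6 kcal/mol: unchanged to the tenth. For the 85 pairs counted in this class, which 88 reactions make up, the same change of level moves a barrier by 1.9 kcal/mol in the median and a pair's gap by 0.2 kcal/mol, sizes without sign; eight of ten gaps move by 0.3 kcal/mol or less; among the 49 pairs with a called gap at M06-2X/def2-TZVP the order is the same at ωB97M-V/def2-TZVP for 48, the other way round for none and too close to call for 1; this pair is one of those counted. Turning to a further pair of the class, the gap at M06-2X/def2-TZVP carries over to ωB97M-V/def2-TZVP as it is, within 0.3 kcal/mol in eight cases of ten; a single barrier is another matter: its median move, 1.9 kcal/mol, is at least twice the gap's, 0.2 kcal/mol; none of these numbers says how accurate either level is. With 0.0 kcal/mol, the move of this pair's gap lies within the allowance of 0.3 kcal/mol; the order of the two holds, with the 4-cyanophenyl member the lower at M06-2X/def2-TZVP as at ωB97M-V/def2-TZVP.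

How often such an estimate holds was counted on some computed cases of the class; for further cases it may hold less often.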